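`COC(=O)[c:8]1[n:1][n:3][cH:6][n:7][n:10]1.C[Si](C)(C)[C:11]#[CH:4]`

An ester group on C8 and a hydrogen on C6 sit at the two reacting carbons of the ring, and a trimethylsilyl group on C11 and a hydrogen on C4 sit at the two ends of the alkyne: `COC(=O)[c:8]1[n:1][n:3][cH:6][n:7][n:10]1.C[Si](C)(C)[C:11]#[CH:4]>>COC(=O)[C@@:8]12[N:1]=[N:3][C@@H:6]([N:7]=[N:10]1)[CH:4]=[C:11]2[Si](C)(C)C`.

As drawn, from left to right, this step is a Diels-Alder reaction of an azine with an alkyne.

The azine `COC(=O)[c:8]1[n:1][n:3][cH:6][n:7][n:10]1` is a tetrazine, a six-membered ring of four nitrogen atoms and two carbon atoms, in which C8 and C6 stand opposite each other. N1 and N10 flank C8, and N3 and N7 flank C6. The alkyne `C#C[Si](C)(C)C` is terminal, with three methyl groups on its silicon.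

Two bonds form, C8-C11 and C6-C4. The drawing pairs the ester-bearing carbon with the silicon-bearing carbon, and the two hydrogen-bearing carbons with each other. C11-C4, a triple bond in the alkyne, is a double bond in `COC(=O)[C@:8]12[N:1]=[N:3][C@H:6]([CH:4]=[C:11]1[Si](C)(C)C)[N:7]=[N:10]2`. The ring bonds C8-N1, C8-N10, N3-C6 and N7-C6 each drop to a single bond, while N1-N3 and N10-N7 each rise to a double bond. The product has C8 and C6 as bridgeheads, joined by three bridges of two atoms each: N1 and N3, N10 and N7, C11 and C4. C8 carries four non-hydrogen neighbours: the ester carbon, N1, N10 and C11. In the product the ester group and the trimethylsilyl group stand on neighbouring carbons, C8 and C11.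

A barrier is counted from the separated molecules; nothing was optimised in a solvent model: the gas-phase geometries are kept, and the energy in such a model is computed on them as they are; one level serves throughout, B3LYP-D3(BJ)/def2-SVP, and the energies are electronic.

In a conductor-like polarizable continuum model of acetonitrile this step's barrier is 9.8 kcal/mol; in the SMD (solvation model based on density) continuum model of acetonitrile it is 11.3 kcal/mol: a change of +1.5 kcal/mol.

Looking at all 57 counted steps of this class, the shifts centre on a median of +2.0 kcal/mol, with eight of ten inside +1.4 kcal/mol to +2.5 kcal/mol; this step belongs to those counted and lies within that span.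

When a further step of the class is taken up, the barrier in the conductor-like model of acetonitrile plus 2.0 kcal/mol serves as the estimate of the one in the SMD model of acetonitrile; the margin on that is 0.6 kcal/mol (so far does the span reach from its median); such a margin leaves each model's own error aside.

With this step's own numbers the rule reads 9.8 kcal/mol plus 2.0 kcal/mol, or 11.8 kcal/mol; computed in the SMD model of acetonitrile, the barrier is 11.3 kcal/mol; the two lie 0.5 kcal/mol apart, inside the margin; without the 2.0 kcal/mol of the rule the gap is 1.5 kcal/mol.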